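`C[S@:9]([CH2:2][C:3](CC#N)=[CH2:4])=[O:5]>>C[S:9][O:5][CH2:4][C:3](CC#N)=[CH2:2]`

`C[S@:9]([CH2:2][C:3](C=O)=[CH2:4])=[O:5]>>C[S:9][O:5][CH2:4][C:3](C=O)=[CH2:2]`

The two reactions drawn here belong to one class: read from left to right, each is a [2,3]-sigmatropic rearrangement of an allylic sulfoxide or selenoxide (the Mislow-Evans type).

The two structures differ at one place: the group on C3 is cyanomethyl in the cyanomethyl member and formyl in the formyl member. Everything else is shared. Each molecule is an allylic sulfoxide: S9 carries a methyl group, the oxygen O5 and the methylene carbon C2, and C2 is joined to C3, which has a double bond to the terminal carbon C4. In both reactions C4-O5 forms and C2-S9 breaks. C3-C2 rises to a double bond, C4-C3 drops to a single bond and S9-O5 drops to a single bond. The varied group stands directly on C3, the atom between C2 and C4. C3 keeps its three neighbours, and only its double bond changes partner. Each product is a sulfenate ester: the methyl-bearing sulfur S9 is now tied to O5, O5 to C4, and C2 is a terminal methylene on C3, which still carries the cyanomethyl or formyl group.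

The kind of energy and the medium stay the same throughout: electronic energy, in the gas phase; no structure is optimised anew for either level: the geometries are those of B3LYP-D3(BJ)/def2-SVP; a gap is called only where it is larger than 1.0 kcal/mol; the zero of both barriers is the reactant at its lowest located minimum.

For the cyanomethyl member the barrier at B3LYP-D3(BJ)/def2-SVP is 16.6 kcal/mol, for the formyl member it is 13.2 kcal/mol; the formyl member's is the lower by 3.4 kcal/mol.

At B3LYP-D3(BJ)/def2-TZVP one finds a barrier of 22.3 kcal/mol for the cyanomethyl member and of 20.3 kcal/mol for the formyl member; the formyl member's is the lower by 2.0 kcal/mol.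

Set against B3LYP-D3(BJ)/def2-SVP, B3LYP-D3(BJ)/def2-TZVP moves the cyanomethyl member's barrier by +5.7 kcal/mol and the formyl member's by +7.1 kcal/mol; the gap between the two, counted as the formyl member's barrier less the cyanomethyl member's, changes from -3.4 kcal/mol to -2.0 kcal/mol, by 1.4 kcal/mol.

Across 131 counted pairs of 119 reactions in this class, a single barrier moves by a median of 6.2 kcal/mol, the gap of a pair by a median of 0.6 kcal/mol, signs left aside; eight of ten gaps stay within 1.1 kcal/mol; 76 of the pairs have a gap that is called at B3LYP-D3(BJ)/def2-SVP: at B3LYP-D3(BJ)/def2-TZVP the order is kept in 64 of these, turned round in none and too close to call in 12; this pair is among those counted.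

As for a further pair of this class, the gap at B3LYP-D3(BJ)/def2-SVP stands for the gap at B3LYP-D3(BJ)/def2-TZVP, give or take 1.1 kcal/mol in eight cases of ten; against a gap's 0.6 kcal/mol, a barrier's own median move is 6.2 kcal/mol: twice as much or more; how true either level is lies outside these numbers.

Worked on this pair: a move of 1.4 kcal/mol, beyond the allowance of 1.1 kcal/mol; and the order stands: the lower barrier is the formyl member's at B3LYP-D3(BJ)/def2-SVP and at B3LYP-D3(BJ)/def2-TZVP.

How often such an estimate holds was counted on some computed cases of the class; for further cases it may hold less often.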